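`Clc1ccccc1[C:8]1=[CH:7][CH2:1]O[CH2:3]1>>Clc1ccccc1-[c:8]1[cH:7][cH:1]o[cH:3]1.[H][H]`

`C[Si](C)(C)[C:8]1=[CH:7][CH2:1]O[CH2:3]1>>C[Si](C)(C)[c:8]1[cH:7][cH:1]o[cH:3]1.[H][H]`

Taken from left to right as drawn, each of the two reactions is a loss of dihydrogen from a five-membered ring (a 1,4-elimination across the ring).

In both reactions the left-hand side is one molecule built on the same five-membered ring: an oxygen joined to C1 and C3, C1 joined to C7, C3 joined to C8, and a double bond between C7 and C8. C1 and C3 each carry two hydrogens; H1 is one of those on C1 and H3 one of those on C3. The right-hand side is two molecules: the ring, now drawn as a furan, and dihydrogen made of H1 and H3. For both members the H1-H3 bond is new, and the H1-C1 and C3-H3 bonds are gone. In the ring, C1-C7 rises to a double bond, C8-C3 rises to a double bond, and C7-C8 drops to a single bond. The one group changed stands on C8: a 2-chlorophenyl ring, joined through one of its carbons, in the 2-chlorophenyl member, and a trimethylsilyl group, joined through silicon, in the trimethylsilyl member. On the left-hand side the group sits on an atom of the C7-C8 double bond, next to C3. On the right-hand side it sits on an atom of the C8-C3 double bond, with C7 between it and C1.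

Lower means further towards the negative; at 1.0 kcal/mol or less apart, two reaction energies are too close to call; one definition serves both members: right-hand side less left-hand side, taken between the separate, relaxed molecules of the two sides; neither the level nor the medium changes: each number is a reaction energy at B3LYP-D3(BJ)/def2-SVP in the gas phase; the same structures, optimised at B3LYP-D3(BJ)/def2-SVP, are used for both kinds of energy, and the harmonic frequencies come from that level; each free energy is that of ideal gases at 1 atm and 298.15 K; both reactions split one molecule into two; the entropy gained with the new free motion enters only the free energy, with a minus sign.

For the reaction energy in electronic energy the calculation returns 12.8 kcal/mol for the 2-chlorophenyl member and 11.8 kcal/mol for the trimethylsilyl member; neither is named as the lower, since 1.0 kcal/mol is too close to call.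

The 2-chlorophenyl member's reaction energy in free energy amounts to -1.2 kcal/mol, the trimethylsilyl member's to -2.3 kcal/mol: the trimethylsilyl member is lower in reaction energy by 1.1 kcal/mol.

On paper, the trimethylsilyl member's reaction forwards and the 2-chlorophenyl member's backwards add up to an exchange, whose energy is the trimethylsilyl member's reaction energy less the 2-chlorophenyl member's.

On going from electronic energy to free energy the reaction energy of the 2-chlorophenyl member shifts by -14.0 kcal/mol, the one of the trimethylsilyl member by -14.1 kcal/mol; the difference between the two changes by 0.1 kcal/mol, from -1.0 kcal/mol to -1.1 kcal/mol.

In this class, where 213 pairs of 178 reactions are counted, the median shift of a reaction energy is 14.7 kcal/mol in size, the median change of a difference 0.2 kcal/mol; eight in ten differences change by 0.4 kcal/mol or less; for the 88 pairs that can be ranked in electronic energy, the ranking in free energy is the same in 74, reversed in none and too close to call in 14; the pairs counted for the class include this pair.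

If a pair is a new one of this class, take the difference in free energy to be its value in electronic energy: within 0.4 kcal/mol of that value eight times out of ten; the ranking is kept in 74 of 88 ranked pairs; one reaction energy alone shifts by 14.7 kcal/mol in the median, at least double the 0.2 kcal/mol of a difference; whether the harmonic treatment is right in itself, these counts do not say.

This pair's own difference changes by 0.1 kcal/mol between the two settings, within the rule's 0.4 kcal/mol; the call is too close in electronic energy; in free energy the lower reaction energy belongs to the trimethylsilyl member.

How often such an estimate holds was counted on some computed cases of the class; for further cases it may hold less often.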